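In the reaction `CC[C:6]#[N+:5][C-:4](C)[CH:3]=[CH2:2]>>CC[C:6]1=[N:5][C:4](C)=[CH:3][CH2:2]1`, the left-hand structure carries an ethyl group on C6 and two groups on C4: a methyl group and a vinyl group, whose atoms are C3 and C2. N5 stands between C4 and C6, joined to C6 by a triple bond and to C4 by a single bond; the formal positive charge sits on N5 and the formal negative charge on C4. C2 is the methylene end of the vinyl group. C6 and C2 are the two ends of the open chain C2, C3, C4, N5, C6, so a bond between them closes a ring.

The step drawn here, read from left to right, is a 1,5-electrocyclisation of a C-vinyl nitrile ylide.

The drawn product contains a five-membered ring with one nitrogen atom and four carbon atoms. Reading round it from C6 gives N5, C4, C3 and C2, and then C6 again. The ethyl group stays on C6 and the methyl group on C4. One bond forms, C6-C2. C4-C3 rises to a double bond, C3-C2 drops to a single bond, and N5-C6 drops from a triple to a double bond. The product as drawn carries no formal charges.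

The path can now be traced through its energy and through the new bond. Energies are given in electronic energy at B3LYP-D3(BJ)/def2-SVP in the gas phase and a barrier is counted from the minimum at the reactant end of the path, unless something else is named. By bond order is meant the Wiberg bond order in the IAO basis, by charge the IAO charge. The pair of atoms to watch is C6 and C2. 1% into the stretch of the path in which the bonds change, the electronic energy at B3LYP-D3(BJ)/def2-SVP in the gas phase stands at 7.0 kcal/mol above the minimum at the reactant end of the path; C6-C2 is 2.84 Å long (bond order 0.14).

Where does the transition state lie? The transition state is reached at 35% of the stretch of the path in which the bonds change. What are the energy and the distance between C6 and C2 at that place? 35% into the stretch of the path in which the bonds change, the electronic energy at B3LYP-D3(BJ)/def2-SVP in the gas phase stands at 11.6 kcal/mol above the minimum at the reactant end of the path; C6-C2 is 2.44 Å long (bond order 0.32). How high is the barrier to closing the ring? The calculation gives the step a barrier that comes to 11.6 kcal/mol above the minimum at the reactant end of the path, in electronic energy at B3LYP-D3(BJ)/def2-SVP in the gas phase. Beside it stands a barrier that comes to 9.0 kcal/mol above the minimum at the reactant end of the path, in electronic energy at ωB97M-V/def2-TZVP//B3LYP-D3(BJ)/def2-SVP in the gas phase.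

How far has the forming bond C6-C2 come at the transition state? Early or late is judged here by the bond order: the forming bond has come 25% of its way at the transition state (early under 40%, late over 60%), which makes it early; the place on the way, in per cent of the stretch, is a second measure. The path runs in one stage. At which place on the path does C6-C2 pass the middle of its change? C6-C2 reaches half of its change at 54% of the stretch of the path in which the bonds change.

The pair to look at then is again C6 and C2, on the product side of the transition state. 99% into the stretch of the path in which the bonds change, the electronic energy at B3LYP-D3(BJ)/def2-SVP in the gas phase stands at 30.6 kcal/mol below the minimum at the reactant end of the path; C6-C2 is 1.66 Å long (bond order 0.95). From the point at 99% of that stretch the energy has 12.3 kcal/mol yet to fall to the minimum at the product end of the path. The step as drawn carries a -42.9 kcal/mol reaction energy between the minima at the two ends of the path, in electronic energy at B3LYP-D3(BJ)/def2-SVP in the gas phase. On the same geometries the more reliable ωB97M-V/def2-TZVP gives this step a reaction energy of -52.1 kcal/mol.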